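On seeing `CCC[S@@](C)=O`, the forecaster pictured a syn elimination through a cyclic transition state in which the oxygen of the sulfoxide would act as an internal base. What the drawn structures fix is plain enough. In `C[CH2:3][CH2:8][S@@:2](C)=[O:4]>>C[CH:3]=[CH2:8].C[S:2][OH:4]` the hydrogen H3 sits on C3, the carbon once removed from sulfur, and it ends on O4. H3-C3 breaks, H3-O4 forms, and C8-S2 breaks. The fragments are `C=CC` and `CSO`, and the reacting atoms close a ring of five.

On the barrier, the forecaster reasoned that C3 carries only an alkyl group and that the developing double bond would therefore receive weak support. It reasoned further that C8 is a primary carbon and that the carbon-sulfur bond to be given up should not be particularly weak. The forecaster judged that the bonds gained would not repay the bonds spent, and it expected the barrier to reflect that cost.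

On the geometry, the forecaster argued that the ring would force a bent transfer of H3. It expected the hydrogen to lie roughly midway between C3 and O4. The carbon-sulfur bond was thought to be long and soft, so the forecaster expected C8-S2 to be considerably stretched but not yet gone. The forecaster thought that the energy balance might push the saddle point toward the products, but it held that the hydrogen transfer would still be midway, and its guess for the position was made on that ground.

The geometry of the calculation comes next. The reactant end of the path has H3-C3 measuring 1.10 Å at the reactant end of the path and C8-S2 measuring 1.86 Å. The saddle point shows H3-O4 at 1.28 Å and H3-C3 at 1.33 Å and C8-S2 at 2.43 Å at the transition state, and the five reacting atoms are arranged with an angle H3-C3-C8-S2 of 3° at the transition state. For what follows, bond orders are Wiberg bond orders in the IAO basis and charges are IAO charges, at B3LYP-D3(BJ)/def2-SVP. The calculation gives a bond order of 0.41 for H3-O4 at the transition state, a bond order of 0.47 for H3-C3 and a bond order of 0.41 for C8-S2. The carbon-carbon link of the nascent alkene shows a bond order of 1.38 for C3-C8. As to how the three changes stand relative to one another, at the transition state, H3-O4, H3-C3 and C8-S2 are about equally far along, and the calculation gives a synchronicity of 0.99 at the transition state. On average the three forming and breaking bonds stand at 51% of their change in bond order at the transition state. The path runs in one stage. The charges place a charge of 1.03 e on S2 at the reactant end of the path and a charge of -0.88 e on O4; at the saddle point the calculation gives a charge of 0.63 e on S2 at the transition state and a charge of -0.69 e on O4.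

The energies need a convention: the level is M06-2X/def2-TZVP//B3LYP-D3(BJ)/def2-SVP in the gas phase and the energies are given in electronic energy, unless something else is named; a barrier is counted from the minimum at the reactant end of the path. The calculation gives a barrier of 34.4 kcal/mol in electronic energy above the minimum at the reactant end of the path at M06-2X/def2-TZVP//B3LYP-D3(BJ)/def2-SVP in the gas phase. Across the whole step it gives a reaction energy of 9.2 kcal/mol in electronic energy between the minima at the two ends of the path at M06-2X/def2-TZVP//B3LYP-D3(BJ)/def2-SVP in the gas phase.

The guesses can now be taken one at a time. On the energy, the blind forecast of 31.0 kcal/mol for the barrier in electronic energy above the minimum at the reactant end of the path at M06-2X/def2-TZVP//B3LYP-D3(BJ)/def2-SVP in the gas phase came out 3.4 kcal/mol too low. On the contact between hydrogen and oxygen, the blind forecast of 1.30 Å for H3-O4 at the transition state came out 0.02 Å too long, which counts as a hit. On the departing sulfur, the forecast of 2.30 Å for C8-S2 came out 0.13 Å too short, which counts as a hit. On the place of the saddle point along the path, the blind forecast that the transition state would be central holds: the transition state is central.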